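Student: The same saddle point seems to have several barriers, so which number is the barrier of this step?

Tutor: Let us start from the structures, `C/[C:8](C(=O)C(F)(F)F)=[S+:9]\[O-:5].C[C:4]#[C:7]C=O>>C[C@@:8]1(C(=O)C(F)(F)F)[S:9][O:5][C:4](C)=[C:7]1C=O`. In the sulfur partner, C8 carries a methyl group and a trifluoroacetyl group. C8 is double-bonded to S9, which has a formal plus charge and bears O5 with a formal minus charge. In the alkyne, C4 carries a methyl group, C7 carries a formyl group, and a triple bond joins the two. C8-C7 forms and O5-C4 forms, so a ring of five atoms closes from C8, S9, O5, C4 and C7. C8-S9 drops to a single bond, and C7-C4 is drawn double in the product.

The step drawn here, read from left to right, is a 1,3-dipolar cycloaddition of a sulfine (a thiocarbonyl oxide) to an alkyne. This sulfine has two forms, and this step starts from the one with the larger group on carbon across from the oxygen; its barrier and reaction energy count from that form alone.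

That leaves three questions. How high is the saddle point? What becomes of that number as the kind of energy changes? From which zero is it counted?

We need a convention before any number: the setting, unless another is named: electronic energy, ωB97M-V/def2-TZVP//B3LYP-D3(BJ)/def2-SVP, the gas phase, with a barrier measured from the separated molecules. The calculation finds a barrier that comes to 19.8 kcal/mol above the separated molecules, in electronic energy at ωB97M-V/def2-TZVP//B3LYP-D3(BJ)/def2-SVP in the gas phase.

Now climb the ladder of energies. Its next rung is a barrier that comes to 21.1 kcal/mol above the separated molecules, in electronic energy with zero-point energy at ωB97M-V/def2-TZVP//B3LYP-D3(BJ)/def2-SVP in the gas phase. Then comes a barrier that comes to 20.2 kcal/mol above the separated molecules, in enthalpy at ωB97M-V/def2-TZVP//B3LYP-D3(BJ)/def2-SVP in the gas phase.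

The free energy of activation is the free-energy difference between the saddle point and the starting state at a given temperature and standard state, the quantity that goes into a rate constant.

Its harmonic form gives a barrier that comes to 36.3 kcal/mol above the separated molecules, in free energy (harmonic, 1 atm) at ωB97M-V/def2-TZVP//B3LYP-D3(BJ)/def2-SVP in the gas phase. The treatment of the low modes brings a barrier that comes to 35.9 kcal/mol above the separated molecules, in free energy (low modes after Grimme, 1 atm) at ωB97M-V/def2-TZVP//B3LYP-D3(BJ)/def2-SVP in the gas phase. With the standard state changed, the harmonic form stands at a barrier that comes to 34.4 kcal/mol above the separated molecules, in free energy (harmonic, 1 M) at ωB97M-V/def2-TZVP//B3LYP-D3(BJ)/def2-SVP in the gas phase. The same change to the low-mode treatment gives a barrier that comes to 34.0 kcal/mol above the separated molecules, in free energy (low modes after Grimme, 1 M) at ωB97M-V/def2-TZVP//B3LYP-D3(BJ)/def2-SVP in the gas phase.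

Where else can the count start? Counting from the minimum at the reactant end of the path, the calculation has a barrier that comes to 28.6 kcal/mol above the complex of the two partners, in electronic energy at ωB97M-V/def2-TZVP//B3LYP-D3(BJ)/def2-SVP in the gas phase. The same zero carries a barrier that comes to 32.2 kcal/mol above the complex of the two partners, in free energy (harmonic, 1 M) at ωB97M-V/def2-TZVP//B3LYP-D3(BJ)/def2-SVP in the gas phase.

How far apart do the two zeros lie? Counted from the complex of the two partners the barrier in electronic energy at B3LYP-D3(BJ)/def2-SVP in the gas phase is 12.5 kcal/mol higher than counted from the separated molecules. Keep basis-set superposition in mind: with a double-zeta basis, partners that sit close use each other's basis functions, so the complex and the saddle point both come out a few kcal/mol too low relative to the separated molecules.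

The step has a reaction energy of -49.8 kcal/mol between the minima at the two ends of the path, in electronic energy at ωB97M-V/def2-TZVP//B3LYP-D3(BJ)/def2-SVP in the gas phase. It also shows a reaction energy of -55.7 kcal/mol between the minima at the two ends of the path, in electronic energy at B3LYP-D3(BJ)/def2-SVP in the gas phase.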